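`C[c:7]1[cH:5][cH:8]c(=O)o[cH:1]1.FC(F)(F)[C:9]#[CH:4]>>C[C:7]1=[CH:5][C@@H:8]2C(=O)O[C@H:1]1[CH:4]=[C:9]2C(F)(F)F`

`C[c:7]1[cH:5][cH:8]c(=O)o[cH:1]1.c1coc([C:9]#[CH:4])n1>>C[C:7]1=[CH:5][C@H:8]2C(=O)O[C@@H:1]1[CH:4]=[C:9]2c1ncco1`

The two reactions shown share their class: either one, taken from left to right as drawn, is a Diels-Alder reaction of a 2-pyrone with an alkyne.

In the trifluoromethyl member and the oxazol-2-yl member alike, the left-hand side holds one and the same pyrone, with a methyl group on C7, the ring oxygen on C1 and the carbonyl carbon on C8. Beside it stands a terminal alkyne, its triple bond joining C4, which carries a hydrogen, to C9, which carries the substituent. The right-hand side of each reaction is a single bicyclic molecule. C1 and C8 are its two bridgehead atoms, linked by three bridges: C7 and C5, C4 and C9, and the ring oxygen with the carbonyl carbon. Two bonds form, the same two in both members: C8-C9 and C1-C4. No bond is drawn as broken. C5-C7 rises to a double bond, C8-C5 drops to a single bond, and C7-C1 drops to a single bond. C9-C4 is triple on the left-hand side and double on the right-hand side. The one group that differs is the substituent on C9: in the trifluoromethyl member a carbon bearing three fluorine atoms, in the oxazol-2-yl member an oxazole ring attached through the carbon between its nitrogen and its oxygen. On the left-hand side that group sits on C9, one end of the alkyne triple bond. On the right-hand side it sits on the same atom, now one end of the new bond C8-C9 and of the double bond C9-C4.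

The four reaction energies are electronic energies, computed for the gas phase; a reaction energy is, for both members, the difference between the separate, relaxed molecules of the two sides, left-hand side subtracted from right-hand side; reaction energies are ranked with their signs, the more negative being the lower, and not ranked at 1.0 kcal/mol or less apart; the structures of reactants and products were optimised once, at B3LYP-D3(BJ)/def2-SVP, and both levels use them.

At B3LYP-D3(BJ)/def2-SVP the trifluoromethyl member shows a reaction energy of -45.9 kcal/mol, the oxazol-2-yl member one of -44.6 kcal/mol: the trifluoromethyl member is lower in reaction energy by 1.3 kcal/mol.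

For the reaction energy at ωB97M-V/def2-TZVP the calculation returns -47.7 kcal/mol for the trifluoromethyl member and -46.6 kcal/mol for the oxazol-2-yl member; the trifluoromethyl member's reaction energy is the lower of the two, by 1.1 kcal/mol.

Run the oxazol-2-yl member's reaction forwards and the trifluoromethyl member's backwards, on paper: the energy of that exchange is the oxazol-2-yl member's reaction energy less the trifluoromethyl member's.

From B3LYP-D3(BJ)/def2-SVP to ωB97M-V/def2-TZVP, -1.8 kcal/mol is the shift of the trifluoromethyl member's reaction energy and -2.0 kcal/mol that of the oxazol-2-yl member's; that takes the difference from +1.3 kcal/mol to +1.1 kcal/mol: a change of 0.2 kcal/mol.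

For 533 pairs from 315 reactions of the class, the median shift of a reaction energy is 1.9 kcal/mol in size, the median change of a difference 0.4 kcal/mol; eight in ten differences change by 0.9 kcal/mol or less; a lower member can be named at B3LYP-D3(BJ)/def2-SVP in 414 pairs: at ωB97M-V/def2-TZVP the same member is lower in 391, the other in none, and the call is too close in 23; this pair was itself counted.

For one more pair from the class, the difference at B3LYP-D3(BJ)/def2-SVP is kept as the estimate at ωB97M-V/def2-TZVP, with 0.9 kcal/mol either way covering eight cases out of ten; of the 414 ranked pairs the ranking survives in 391; the 0.4 kcal/mol of a difference compares with 1.9 kcal/mol for a reaction energy on its own: at least double; the accuracy of either level is not what these counts test.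

The rule, applied to this pair, misses by 0.2 kcal/mol, within the 0.9 kcal/mol allowed; the ranking is the same both times: the trifluoromethyl member lies lower at B3LYP-D3(BJ)/def2-SVP and at ωB97M-V/def2-TZVP.

How often such an estimate holds was counted on some computed cases of the class; for further cases it may hold less often.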